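The forecaster's first thought on seeing `N#Cc1ccc(-c2cccc([C:10]3=[CH:3][C:2](=[O:6])[C:7](=[O:5])[O:4]3)c2)cc1>>N#Cc1ccc(-c2cccc([C:10]([CH:3]=[C:2]=[O:6])=[O:4])c2)cc1.[C-:7]#[O+:5]` was that the two bonds at C7 would behave differently.

The step drawn here, read from left to right, is a loss of carbon monoxide from a furan-2,3-dione to an alpha-oxoketene.

The ring in the reactant has five atoms. Read round it: O4, C7, C2, C3, C10, and back to O4. C7 carries O5 as a carbonyl oxygen, C2 carries O6 the same way, and these two carbonyl carbons are bonded to each other. C3 bears one hydrogen and is double-bonded to C10. C10 carries the aryl group, a benzene ring that has, meta to that link, a second benzene ring with a cyano group at its para position. On the product side, C2 is the central carbon of the ketene unit, between C3 and O6, and O4 stays on C10 as a ketone oxygen. Reading the two drawings: O4-C7 and C7-C2 break, O4-C10 rises to a double bond, C2-C3 rises to a double bond, C7-O5 rises to a triple bond, and C3-C10 drops to a single bond. C7 leaves with O5 as carbon monoxide.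

The forecaster reasoned that C7-C2 would be weak and already polarized as a single bond between two carbonyl carbons. It expected that bond to stretch first and to stand long at the transition state. The forecaster thought that O4-C7 would keep partial double-bond character as the ring opened. It expected O4-C7 to lag and to stay clearly bonded at the transition state. The forecaster judged that the barrier would mainly reflect the cost of breaking the ring while the ketene and acyl pi systems were only partly formed. It reasoned that the aryl group on C10 should lower the barrier somewhat by spreading the electron density building up at O4 and C10. The remote cyano group should temper that help only slightly. The forecaster pictured a central transition state, roughly midway along the path.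

Now for the energies. The level is PBE0-D3(BJ)/def2-SVP//B3LYP-D3(BJ)/def2-SVP in the gas phase and the energies are given in electronic energy, unless something else is named; a barrier is counted from the minimum at the reactant end of the path. The climb comes out as a barrier of 34.2 kcal/mol in electronic energy above the minimum at the reactant end of the path at PBE0-D3(BJ)/def2-SVP//B3LYP-D3(BJ)/def2-SVP in the gas phase. The blind forecast of 31.0 kcal/mol for the barrier in electronic energy above the minimum at the reactant end of the path at PBE0-D3(BJ)/def2-SVP//B3LYP-D3(BJ)/def2-SVP in the gas phase lies 3.2 kcal/mol under the calculated value. The whole step carries a reaction energy of 26.7 kcal/mol in electronic energy between the minima at the two ends of the path at PBE0-D3(BJ)/def2-SVP//B3LYP-D3(BJ)/def2-SVP in the gas phase. How many stages does the path have? The path runs in one stage.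

Now the geometry around C7. The ring starts out with O4-C7 at 1.39 Å at the reactant end of the path and C7-C2 at 1.56 Å. The optimised saddle point has O4-C7 at 2.07 Å at the transition state. The forecast of 1.80 Å for O4-C7 is 0.27 Å shorter than the calculated value. On the carbon side of C7, the same structure has C7-C2 at 2.07 Å. The forecast of 2.15 Å for C7-C2 is 0.08 Å longer than the calculated value and counts as a hit.

Charges are IAO charges and bond orders are Wiberg bond orders in the IAO basis, at B3LYP-D3(BJ)/def2-SVP. For the two breaking bonds, the saddle point shows an O4-C7 bond order of 0.25 at the transition state and a C7-C2 bond order of 0.36. Elsewhere in the ring the same structure has an O4-C10 bond order of 1.55, a C2-C3 bond order of 1.44 and a C3-C10 bond order of 1.21. The two carbonyl groups come in with a C7-O5 bond order of 2.39 and a C2-O6 bond order of 1.95.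

Charges come next, for the two carbons of the breaking C7-C2 bond. The path starts with C7 with a charge of 0.47 e at the reactant end of the path and arrives at C7 with a charge of 0.28 e at the transition state. It also starts with C2 with a charge of 0.29 e at the reactant end of the path and arrives at C2 with a charge of 0.43 e at the transition state.

Which breaking bond moves ahead? Along the path C7-C2 lags behind O4-C7. In numbers, O4-C7 has covered 76% of the way to its product bond order at the transition state, and C7-C2 has covered 58% of the way to its product bond order. The blind forecast that C7-C2 would stretch first and O4-C7 would lag does not hold. Now the look of the transition state as a whole. The two breaking bonds have made 67% of their change in bond order on average, with a synchronicity of 0.87 at the transition state. The blind forecast that the transition state would be central does not hold: the saddle point is late. On the same geometries the more reliable ωB97M-V/def2-TZVP gives this step a barrier of 27.7 kcal/mol and a reaction energy of +11.8 kcal/mol.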